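Look at the reactant `C=C/C=N\C(=C)O` as it is drawn, and with its labels, `C=[C:9](/[N:4]=[CH:1]\[CH:2]=[CH2:7])[OH:5]`. You see a hydroxyl group, O5, on the carbon C9. That same carbon carries a terminal methylene group through a double bond, and it is singly bonded to the nitrogen N4. The nitrogen is doubly bonded to C1, a carbon with one hydrogen. C1 is joined to C2, and C2 ends the chain with a double bond to the methylene carbon C7.

Now the product, `C=[C:9]=[N:4]/[CH:1]=[CH:2]\[CH2:7][OH:5]`. Where is the oxygen? It has moved to the other end of the chain. C7-O5 forms and C9-O5 breaks. Along the chain between them, C2-C7 drops to a single bond, C1-C2 rises to a double bond, C1-N4 drops to a single bond and C9-N4 rises to a double bond. Count the reacting atoms O5, C9, N4, C1, C2 and C7: at the transition state they make a ring of six atoms.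

What would you say with the structures alone? A forecaster who saw no number tried just that. The forecaster reasoned that a six-electron shift of oxygen through such a cyclic array is thermally allowed, so it expected a single event with no intermediate. It reasoned that the strong new bond at a saturated carbon should be offset by a cumulated product with less stabilisation than the conjugated reactant. The step should then be near thermoneutral, and the transition state was expected near the middle of the path. The forecaster argued that bond making and bond breaking are coupled through the same orbital interaction, so the two carbon-oxygen bonds should change together. The forecaster thought that the enol carbon grips its oxygen tightly and that oxygen is an awkward atom to bridge two carbons, so it expected a costly climb.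

Two conventions, and then we walk the path. For the energies, the level is B3LYP-D3(BJ)/def2-SVP in the gas phase and the energies are given in electronic energy, unless something else is named; a barrier is counted from the minimum at the reactant end of the path. For the bonds, by bond order is meant the Wiberg bond order in the IAO basis.

Where does the oxygen stand at the top, between its two carbons? In the calculation, at 48% of the stretch of the path in which the bonds change the electronic energy at B3LYP-D3(BJ)/def2-SVP in the gas phase is 36.9 kcal/mol above the minimum at the reactant end of the path, with C7-O5 at 1.69 Å (bond order 0.60), C9-O5 at 1.57 Å (0.70). That top is the transition state, and the climb to it comes out as a 36.9 kcal/mol barrier in electronic energy above the minimum at the reactant end of the path at B3LYP-D3(BJ)/def2-SVP in the gas phase. A single-point energy on the same geometries yields a 37.2 kcal/mol barrier in electronic energy above the minimum at the reactant end of the path at ωB97M-V/def2-TZVP//B3LYP-D3(BJ)/def2-SVP in the gas phase. On the height, then: the blind forecast of 38.0 kcal/mol for the barrier in electronic energy above the minimum at the reactant end of the path at B3LYP-D3(BJ)/def2-SVP in the gas phase came out 1.1 kcal/mol too high, which counts as a hit. As for the place of the saddle point, the blind forecast that the transition state would be central holds: judged by how far the bond changes have come, the transition state is central.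

Now go on toward the product end and look at the same two distances again, with the oxygen and C9 in particular. Close to the end of the stretch, at 97% of the stretch of the path in which the bonds change the electronic energy at B3LYP-D3(BJ)/def2-SVP in the gas phase is 21.1 kcal/mol above the minimum at the reactant end of the path, with C7-O5 at 1.43 Å (bond order 0.94), C9-O5 at 2.22 Å (0.10).

How many stages does the whole journey have? The blind forecast that the path would run in one stage holds: the path has a single stage. What remains is the sequence of the two carbon-oxygen bonds, where the forecast that the two bonds would change together along the path has the numbers leaning against it: the bond orders at the transition state put the forming of C7-O5 ahead of the breaking of C9-O5, though the lead is not wide enough on every measure for a firm call.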